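The bonds to be made and broken are those of the labelled reaction `[CH3:9][OH:4].CC(C)C[C:6](C1CC1)=[O:5]>>[CH2:9]=[O:4].CC(C)C[C@@H:6](C1CC1)[OH:5]`. As drawn, from left to right, this step is an uncatalysed transfer of two hydrogens from an alcohol to a carbonyl group.

H9-C6 and H4-O5 form, and H9-C9 and O4-H4 break. The alcohol is methanol, `[CH3:9][OH:4]`. Its carbon C9 bears three hydrogens, H9 among them, and its oxygen O4 bears H4. The two other hydrogens on C9 stand on no list of changing bonds, and they stay on C9 throughout. The carbonyl compound is the ketone `CC(C)C[C:6](=[O:5])C1CC1`, with C6 as its carbonyl carbon and O5 as its carbonyl oxygen. Besides O5, C6 bears two carbon groups: a cyclopropyl group, a three-membered ring joined to C6 through one ring carbon, and an isobutyl chain, joined to C6 through its methylene carbon. Neither group holds a bond that changes, and both are drawn the same on the two sides of the reaction. The two hydrogens come from different atoms of methanol and end on different atoms of the ketone: H9 passes from carbon to carbon, C9 to C6, and H4 from oxygen to oxygen, O4 to O5. C9-O4 rises to a double bond. C6-O5 drops to a single bond. All atoms are drawn without formal charge on both sides. The products are formaldehyde, `[CH2:9]=[O:4]`, and the secondary alcohol `CC(C)C[C@H:6]([OH:5])C1CC1`, whose C6 now bears four different groups, the former H9, the hydroxyl oxygen O5, the cyclopropyl ring and the isobutyl chain, and is drawn as one configuration.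

Counted from the separated molecules; in this class two molecules meet at the saddle point; all at B3LYP-D3(BJ)/def2-SVP, geometries and harmonic frequencies too, as ideal gases at 298.15 K and 1 atm each. From electronic to Gibbs free energy a barrier adds three changes: zero-point energy, thermal enthalpy, and entropy times minus the temperature. This reaction's barrier: 24.8 kcal/mol in electronic energy, 34.8 kcal/mol in free energy; the correction is +10.0 kcal/mol. By itself the entropy term is +13.3 kcal/mol: two molecules that moved freely are one unit at the saddle point, and that motion is now vibration. Four in five of 91 counted reactions of the class show a correction from +8.9 kcal/mol to +10.4 kcal/mol, median +9.7 kcal/mol; here it lies inside that range. For a further reaction of the class: its electronic barrier plus 9.7 kcal/mol, margin 0.8 kcal/mol: enough in at least four of five counted reactions. This reaction's own sum, 34.5 kcal/mol, misses the computed 34.8 kcal/mol by 0.3 kcal/mol: inside the margin. B3LYP-D3(BJ)/def2-SVP puts this step's electronic barrier too low: on the same geometries ωB97M-V/def2-TZVP gives 34.1 kcal/mol.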